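Which number is the barrier of the step `O=C1CC[N+:3](=[CH2:6])[N-:8]1.C[C:4]#[C:9]c1cccc(F)c1>>C[C:4]1=[C:9](c2cccc(F)c2)[CH2:6][N:3]2CCC(=O)[N:8]21`?

In `[CH2:6]=[N+:3]1CCC(=O)[N-:8]1`, the methylene carbon C6 sits on N3, which carries the formal positive charge. The neighbouring N8 carries the formal negative charge and stands beside the ring carbonyl group. In `C[C:4]#[C:9]c1cccc(F)c1`, C4 bears a methyl group and C9 bears a fluorinated aryl ring. Two bonds form, C6-C9 and N8-C4. C6-N3 drops to a single bond, and the triple bond C4-C9 becomes a double bond. The product `CC1=C(c2cccc(F)c2)CN2CCC(=O)N12` holds a second five-membered ring.

The step drawn here, read from left to right, is a 1,3-dipolar cycloaddition of an azomethine imine to an alkyne.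

From these structures the forecaster reasoned that a rigid cyclic dipole would need little rearrangement on the way to the saddle point. It reasoned that the carbonyl group would spread the negative charge on N8 and make the dipole less reactive. The forecaster expected the methyl group and the aryl ring to add some cost on approach, and it thought that conjugation of the aryl ring at C9 would partly offset that cost. The forecaster reasoned that turning a triple bond into a double bond while forming two new bonds and neutralising the dipole would be strongly downhill. It expected the bicyclic product and the lost delocalisation of the dipole to give back some of that energy.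

For the numbers, the level is ωB97M-V/def2-TZVP//B3LYP-D3(BJ)/def2-SVP in the gas phase, the energies are given in electronic energy and a barrier is counted from the separated molecules, unless something else is named. The calculation gives a barrier of 9.8 kcal/mol in electronic energy above the separated molecules at ωB97M-V/def2-TZVP//B3LYP-D3(BJ)/def2-SVP in the gas phase. The blind forecast of 21.0 kcal/mol for the barrier in electronic energy above the separated molecules at ωB97M-V/def2-TZVP//B3LYP-D3(BJ)/def2-SVP in the gas phase came out 11.2 kcal/mol too high.

Zero-point energy comes next, with a barrier of 10.9 kcal/mol in electronic energy with zero-point energy above the separated molecules at ωB97M-V/def2-TZVP//B3LYP-D3(BJ)/def2-SVP in the gas phase. Enthalpy brings a barrier of 10.4 kcal/mol in enthalpy above the separated molecules at ωB97M-V/def2-TZVP//B3LYP-D3(BJ)/def2-SVP in the gas phase.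

The free energy of activation is the free energy of the saddle point minus that of the starting state, and it is the quantity that enters the rate constant. For this step the computed value is a barrier of 24.0 kcal/mol in free energy (harmonic, 1 atm) above the separated molecules at ωB97M-V/def2-TZVP//B3LYP-D3(BJ)/def2-SVP in the gas phase. Another treatment of the low modes yields a barrier of 24.8 kcal/mol in free energy (low modes after Grimme, 1 atm) above the separated molecules at ωB97M-V/def2-TZVP//B3LYP-D3(BJ)/def2-SVP in the gas phase. The standard state is the remaining choice, and it leads to a barrier of 22.1 kcal/mol in free energy (harmonic, 1 M) above the separated molecules at ωB97M-V/def2-TZVP//B3LYP-D3(BJ)/def2-SVP in the gas phase. The same change under the other treatment of the low modes leads to a barrier of 22.9 kcal/mol in free energy (low modes after Grimme, 1 M) above the separated molecules at ωB97M-V/def2-TZVP//B3LYP-D3(BJ)/def2-SVP in the gas phase.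

Now the starting point of the count. The two partners also form a complex, a minimum of its own at the reactant end of the path. Counted from there, the step has a barrier of 19.4 kcal/mol in electronic energy above the complex of the two partners at ωB97M-V/def2-TZVP//B3LYP-D3(BJ)/def2-SVP in the gas phase. Its counterpart in free energy is a barrier of 20.0 kcal/mol in free energy (low modes after Grimme, 1 atm) above the complex of the two partners at ωB97M-V/def2-TZVP//B3LYP-D3(BJ)/def2-SVP in the gas phase.

Where the step leads comes at the end. The step has a reaction energy of -58.6 kcal/mol in electronic energy between the separate, relaxed molecules of the two sides at ωB97M-V/def2-TZVP//B3LYP-D3(BJ)/def2-SVP in the gas phase. The blind forecast of -48.0 kcal/mol for the reaction energy in electronic energy between the separate, relaxed molecules of the two sides at ωB97M-V/def2-TZVP//B3LYP-D3(BJ)/def2-SVP in the gas phase came out 10.6 kcal/mol too high. The path has a reaction energy of -49.1 kcal/mol in electronic energy between the minima at the two ends of the path at ωB97M-V/def2-TZVP//B3LYP-D3(BJ)/def2-SVP in the gas phase. The geometry level gives a reaction energy of -49.5 kcal/mol in electronic energy between the minima at the two ends of the path at B3LYP-D3(BJ)/def2-SVP in the gas phase.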